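`C[CH:5]([CH3:1])[O:6][C:7](C(F)(F)F)=[O:8]>>C[CH:5]=[CH2:1].FC(F)(F)[C:7](=[O:6])[OH:8]`

`COC(=O)[C@@H:5]([CH3:1])[O:6][C:7](C(F)(F)F)=[O:8]>>COC(=O)[CH:5]=[CH2:1].FC(F)(F)[C:7](=[O:6])[OH:8]`

Each of the two reactions drawn here, read from left to right, is an ester pyrolysis (syn elimination of an acid from a carboxylic or carbonic ester).

Common to the isopropyl member and the 1-(methoxycarbonyl)ethyl member is the trifluoroacetate ester: the carbonyl carbon C7 bears the trifluoromethyl group, the carbonyl oxygen O8 and the ester oxygen O6, and O6 is bonded to the alkyl carbon C5. C5 bears the methyl carbon C1, and H1 is one of the hydrogens on C1. The bond changes are common to both reactions. H1-O8 forms, H1-C1 breaks and C5-O6 breaks. C1-C5 rises to a double bond, O6-C7 rises to a double bond, and C7-O8 drops to a single bond. At the transition state the reacting atoms form a ring of six atoms. The group on O6 is what varies, and within it the difference is the second substituent on C5. In the isopropyl member that substituent is a methyl group; in the 1-(methoxycarbonyl)ethyl member it is a methoxycarbonyl group. It sits directly on C5, an atom whose bond to O6 breaks, and no bond within it forms or breaks. The isopropyl member gives propene, the 1-(methoxycarbonyl)ethyl member gives methyl acrylate, and each gives trifluoroacetic acid, with O6 as its carbonyl oxygen and the former H1 on O8.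

The kind of energy and the medium stay the same throughout: electronic energy, in the gas phase; a gap is called only where it is larger than 1.0 kcal/mol; both members' barriers are counted from the reactant at its lowest located minimum; no structure is optimised anew for either level: the geometries are those of B3LYP-D3(BJ)/def2-SVP. The isopropyl member comes to a barrier of 43.5 kcal/mol at B3LYP/def2-SVP, the 1-(methoxycarbonyl)ethyl member to one of 46.6 kcal/mol, a gap of 3.1 kcal/mol with the isopropyl member as the lower. The barriers at B3LYP-D3(BJ)/def2-SVP are 43.0 kcal/mol for the isopropyl member and 45.4 kcal/mol for the 1-(methoxycarbonyl)ethyl member; the isopropyl member's is the lower by 2.4 kcal/mol. The change from B3LYP/def2-SVP to B3LYP-D3(BJ)/def2-SVP moves the isopropyl member's barrier by -0.5 kcal/mol and the 1-(methoxycarbonyl)ethyl member's by -1.2 kcal/mol; taken as the 1-(methoxycarbonyl)ethyl member's barrier less the isopropyl member's, the gap is +3.1 kcal/mol at B3LYP/def2-SVP and +2.4 kcal/mol at B3LYP-D3(BJ)/def2-SVP, a move of 0.7 kcal/mol. For the 195 pairs counted in this class, which 216 reactions make up, the median size of a barrier's move is 0.4 kcal/mol, that of a gap's move 0.3 kcal/mol; 0.8 kcal/mol or less is the move of eight gaps in ten; where the gap is called at B3LYP/def2-SVP, in 141 pairs, the order holds at B3LYP-D3(BJ)/def2-SVP in 129, turns in none and is too close to call in 12; this pair is one of those counted. Should a further pair of this class come up, the gap at B3LYP/def2-SVP carries over to B3LYP-D3(BJ)/def2-SVP as it is, within 0.8 kcal/mol in eight cases of ten; the barriers themselves move somewhat further: 0.4 kcal/mol in the median against 0.3 kcal/mol, less than twice as far; how true either level is lies outside these numbers. This pair's own move of the gap, 0.7 kcal/mol, lies within the 0.8 kcal/mol that covers eight cases of ten; the pair's order holds: the isopropyl member has the lower barrier at B3LYP/def2-SVP and at B3LYP-D3(BJ)/def2-SVP.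

How often such an estimate holds was counted on some computed cases of the class; for further cases it may hold less often.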